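`CC(C)[C:8]#[N+:7][O-:2].[CH2:4]=[S:1]`

What does swapping one hydrogen for an ethyl group on C4 do to this ring closure, at the barrier and at the transition state?

The hydrogen member is `CC(C)[C:8]#[N+:7][O-:2].[CH2:4]=[S:1]>>CC(C)[C:8]1=[N:7][O:2][CH2:4][S:1]1`, and the ethyl member is `CC(C)[C:8]#[N+:7][O-:2].CC[CH:4]=[S:1]>>CC[C@H:4]1[O:2][N:7]=[C:8](C(C)C)[S:1]1`. Both start from the same partner, `CC(C)[C:8]#[N+:7][O-:2]`, with its isopropyl group on C8 and the chain C8, N7, O2. The other partner is what varies: `[CH2:4]=[S:1]` in one member, `CC[CH:4]=[S:1]` in the other. Reading the drawings, C8 bonds to S1 and O2 bonds to C4, so a ring of five atoms closes: C8, N7, O2, C4, S1. C8-S1 forms, O2-C4 forms, N7-C8 drops from a triple to a double bond, and S1-C4 drops to a single bond.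

The varied group stands directly on C4, one of the reacting atoms: that carbon takes on the new bond to O2 and keeps its bond to S1 as a single one. Nothing else in the two pairs of molecules differs. Questions for these notes: does the barrier move, and in which direction? How do the two new bonds stand relative to each other in each member? Does the charge on C4 respond, and what about its neighbour S1? Does the end of the step shift?

Start with the barrier. The level is ωB97M-V/def2-TZVP//B3LYP-D3(BJ)/def2-SVP in the gas phase, the energies are given in electronic energy and a barrier is counted from the separated molecules, unless something else is named. Side by side, from the hydrogen member to the ethyl member the barrier in electronic energy above the separated molecules at ωB97M-V/def2-TZVP//B3LYP-D3(BJ)/def2-SVP in the gas phase goes up by 1.4 kcal/mol, from -0.1 kcal/mol to 1.3 kcal/mol.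

Now the two transition states, one member at a time. By bond order is meant the Wiberg bond order in the IAO basis, by charge the IAO charge, at B3LYP-D3(BJ)/def2-SVP. C4 carries the new group. The bond to ask about is O2-C4, set against the other new bond, C8-S1. Which of them has come further in the hydrogen member? At the transition state of the hydrogen member, O2-C4 and C8-S1 are about equally far along. And with the ethyl group on C4? At the transition state of the ethyl member, C8-S1 and O2-C4 are about equally far along. Position on the path next: the transition state is early in both members. Several other measures go in one line: the two members are about the same in the mean share of their change in bond order that the two forming bonds have made, the charge on C8 and the synchronicity, all at the transition state.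

What differs shows up on the atoms of the old double bond. Take C4 itself, the carbon with the varied group: the charge on C4 at the transition state of the ethyl member, -0.15 e, is more positive than that at the transition state of the hydrogen member, -0.32 e. Then its neighbour S1, the atom that C8 is bonding to: the charge on S1 at the transition state of the ethyl member, -0.10 e, is more negative than that at the transition state of the hydrogen member, -0.07 e.

Where does the step end? Both members end in the ring as drawn, and the reaction energy in electronic energy between the separate, relaxed molecules of the two sides at ωB97M-V/def2-TZVP//B3LYP-D3(BJ)/def2-SVP in the gas phase for the hydrogen member, -50.7 kcal/mol, and that for the ethyl member, -50.2 kcal/mol, are about the same. One more look at the barriers closes these notes: the barrier in electronic energy above the separated molecules at B3LYP-D3(BJ)/def2-SVP in the gas phase for the hydrogen member, -3.7 kcal/mol, and that for the ethyl member, -2.8 kcal/mol, are about the same.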